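Look at the two reactants with me, `O=[C:6]([OH:2])[CH3:3]` and `[CH2:7]=[CH2:8]`, and ask what a forecaster who saw only the structures thought on meeting them. The forecaster reasoned that the acid would hand over two things to the alkene in one cyclic motion. It pictured a hydrogen leaving the methyl carbon and the hydroxyl oxygen leaving the carbonyl carbon.

What can you read off the drawing yourself? The whole change is `O=[C:6]([OH:2])[CH3:3].[CH2:7]=[CH2:8]>>O=[C:6]=[CH2:3].[CH3:7][CH2:8][OH:2]`. H3-C7 forms and O2-C8 forms. C3-H3 breaks and C6-O2 breaks. The products are `[CH2:3]=[C:6]=O` and `[CH3:7][CH2:8][OH:2]`. The reacting atoms C3, H3, C7, C8, O2 and C6 make a ring of six atoms at the transition state.

Where would the saddle point sit between the two sides? The forecaster expected the products to lie above the reactants. It reasoned that making the cumulated double bond should cost a great deal, and it thought that the saturated bonds of the alcohol would not pay for it. From that the forecaster inferred a late transition state. The forming bonds should then be fairly short already, and the breaking bonds should be stretched.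

How high would the climb be? The forecaster argued that the alkene has no polarisation that could help either the hydrogen transfer or the oxygen attack. It held that the methyl hydrogen is not usefully acidic, and it judged the hydroxyl group to be a poor leaving fragment without a catalyst. The forecaster concluded that the barrier should be among the most demanding for a cyclic step of this kind.

Now to the calculation, beginning with geometry. For the four bonds of the ring that form or break, the calculation gives 1.18 Å for H3-C7 and 2.03 Å for O2-C8 and 1.88 Å for C3-H3 and 1.48 Å for C6-O2 at the transition state.

How far has each bond come? A word on the measure is needed here: the charges are IAO charges and the bond orders are of Wiberg's kind, in the IAO basis, at B3LYP-D3(BJ)/def2-SVP on the data set's geometries. For the hydrogen transfer the calculation gives a bond order of 0.71 for H3-C7 at the transition state and a bond order of 0.18 for C3-H3. For the oxygen transfer it gives a bond order of 0.37 for O2-C8 and a bond order of 0.81 for C6-O2. On the two forming bonds: at the transition state, H3-C7 is further along than O2-C8. On the two breaking bonds: C3-H3 is further along than C6-O2 at the transition state. As shares of the change, H3-C7 has made 74% of its change in bond order at the transition state, and O2-C8 has made 38% of its change in bond order. Likewise, C3-H3 has made 81% of its change in bond order, and C6-O2 has made 25% of its change in bond order. Over the ring, the four forming and breaking bonds have made 55% of their change in bond order on average.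

What about the charges on the hydrogen and its two carbon neighbours? The calculation puts 0.18 e on H3, -0.50 e on C3 and -0.41 e on C7.

Next you need energies, and a convention for them: the level is B3LYP-D3/TZVP in the gas phase and the energies are given in electronic energy, unless something else is named; a barrier is counted from the separate reactants, each as the data set optimised it on its own. The energies are the RGD1 data set's own, at B3LYP-D3/TZVP; the set assigned the saddle point to this reaction with a trained classifier and reports no path followed from it at a DFT level; bond orders and charges are ours, at B3LYP-D3(BJ)/def2-SVP on the data set's geometries. The calculation gives a barrier of 59.0 kcal/mol in electronic energy at B3LYP-D3/TZVP in the gas phase (above the separate reactants, each as the data set optimised it on its own). Between the two sides it gives a reaction energy of 15.6 kcal/mol in electronic energy at B3LYP-D3/TZVP in the gas phase (between the molecules of the two sides, each as the data set optimised it on its own). For the way back it gives a reverse barrier of 43.3 kcal/mol in electronic energy at B3LYP-D3/TZVP in the gas phase (above the separate products, each as the data set optimised it on its own).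

Now take the guesses one at a time. On the height of the climb: the blind forecast of 75.0 kcal/mol for the barrier in electronic energy at B3LYP-D3/TZVP in the gas phase (above the separate reactants, each as the data set optimised it on its own) came out 16.0 kcal/mol too high. On the look of the saddle point: the blind forecast that the transition state would be late does not hold: this is a central transition state. On the new bond to hydrogen: the blind forecast of 1.40 Å for H3-C7 at the transition state came out 0.22 Å too long. On the new bond to oxygen: the forecast of 1.85 Å for O2-C8 came out 0.18 Å too short. A second calculation, at the more reliable ωB97M-V/def2-TZVP//B3LYP-D3(BJ)/def2-SVP and with each molecule at its lowest located minimum, gives this step a forward barrier of 70.2 kcal/mol and a reaction energy of +22.5 kcal/mol.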